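Student: How high is the barrier for this ring expansion, and what does its transition state look like?

Tutor: Let us begin where a forecaster began who saw only the drawn structures. The forecaster thought of a shift of a carbon atom from one neighbour to the next, onto a centre that behaves like a carbene. Here is the reaction with its labels: `CN1C[CH2:2][C:7]1(C)[C-:8]=[NH2+:6]>>CN1C[CH2:2][C:8]([NH2:6])=[C:7]1C`.

Read the drawing before anything else. In the reactant `CN1C[CH2:2][C:7]1(C)[C-:8]=[NH2+:6]`, C8 bears a formal negative charge and is drawn with a double bond to N6, which bears the formal positive charge. C8 hangs on C7, a ring carbon of a four-membered ring that also carries a methyl group and is bonded to the ring nitrogen. C2 is the ring methylene next to C7. In the step, C2-C7 breaks and C2-C8 forms. C8 thereby enters the ring, so the four-membered ring becomes a five-membered one. In the product `C[C:7]1=[C:8]([NH2:6])[CH2:2]CN1C`, C8-N6 drops to a single bond and C7-C8 rises to a double bond. The three atoms C2, C7 and C8 make up the small ring of reacting atoms at the saddle point.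

Now the reasoning toward the guesses. The forecaster reasoned that C8 has a lone pair and an empty orbital, and that N6 feeds its own lone pair into that empty orbital. It reasoned that the step should release much energy, since a small ring opens into a roomier one and a divalent carbon becomes an ordinary alkene carbon. The forecaster argued that ring expansions of this sort would normally be easy. Against that, the forecaster thought that the amino group fills the very orbital that the migrating bond has to attack, so that the shift would need extra distortion. Weighing the two, it expected a barrier of middling height. The forecaster inferred from the energy release that the transition state should come early. It expected the breaking bond to be stretched somewhat beyond a normal single bond, and it expected the new contact to be still long, with C2 bridging both carbons.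

What does the calculation give? Start with the geometry. According to the calculation, the path runs in one stage. The saddle point has a single imaginary frequency of 617i cm-1, and it shows lengths of 2.03 Å for C2-C8 and 1.90 Å for C2-C7 at the transition state. For reference, the calculation gives C2-C7 at 1.57 Å at the reactant end of the path, and the new bond ends as C2-C8 at 1.52 Å at the product end of the path.

Lengths are one measure of a bond and bond orders are another. A word on definitions: bond orders are Wiberg bond orders in the IAO basis and charges are IAO charges, at B3LYP-D3(BJ)/def2-SVP. The calculation gives C2-C8 with a bond order of 0.37 at the transition state and C2-C7 with a bond order of 0.55. The two bonds that only change their order appear as C8-N6 with a bond order of 1.36 and C7-C8 with a bond order of 1.28. As a summary of the progress, on average the two forming and breaking bonds stand at 39% of their change in bond order.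

Then the energies, which need a convention: the level is ωB97M-V/def2-TZVP//B3LYP-D3(BJ)/def2-SVP in the gas phase and the energies are given in electronic energy, unless something else is named; a barrier is counted from the minimum at the reactant end of the path. For the climb the calculation gives a barrier of 30.5 kcal/mol in electronic energy above the minimum at the reactant end of the path at ωB97M-V/def2-TZVP//B3LYP-D3(BJ)/def2-SVP in the gas phase. You may ask how this depends on the functional; on this one geometry the barrier in electronic energy above the minimum at the reactant end of the path in the gas phase comes to 29.5 kcal/mol at B3LYP-D3(BJ)/def2-SVP, 29.8 kcal/mol at M06-2X/def2-TZVP and 30.5 kcal/mol at ωB97M-V/def2-TZVP. For the whole step the calculation gives a reaction energy of -51.6 kcal/mol in electronic energy between the minima at the two ends of the path at ωB97M-V/def2-TZVP//B3LYP-D3(BJ)/def2-SVP in the gas phase.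

Now item by item. On the position of the saddle point: the blind forecast that the transition state would be early holds: this is an early transition state. On the forming bond: the blind forecast of 2.12 Å for C2-C8 at the transition state came out 0.09 Å too long, which counts as a hit. On the breaking bond: the forecast of 1.82 Å for C2-C7 came out 0.08 Å too short, which counts as a hit. On the height of the climb: the blind forecast of 15.0 kcal/mol for the barrier in electronic energy above the minimum at the reactant end of the path at ωB97M-V/def2-TZVP//B3LYP-D3(BJ)/def2-SVP in the gas phase came out 15.5 kcal/mol too low.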